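The question is how high the barrier of the following step is, and on what that number depends. In `Clc1ccc(/[CH:2]=[S+:1]/[O-:8])cc1.c1csc([C:9]#[CH:3])c1>>Clc1ccc([C@@H:2]2[S:1][O:8][C:9](c3cccs3)=[CH:3]2)cc1`, C2 carries a hydrogen and a chlorophenyl group and is doubly bonded to S1, which bears O8 with its negative charge and has a positive charge of its own. In the other partner, C3 is the terminal alkyne carbon with its hydrogen, and C9 carries the thienyl group. C2-C3 and O8-C9 are the two new bonds, C2-S1 drops to a single bond, and C3-C9 is drawn as a double bond in the product. The product holds a five-membered ring of C2, S1, O8, C9 and C3.

As drawn, from left to right, this step is a 1,3-dipolar cycloaddition of a sulfine (a thiocarbonyl oxide) to an alkyne.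

The forecaster judged sulfines to be weak dipoles with a soft, diffuse sulfur. It reasoned that alkynes would be poorer partners than alkenes. The forecaster expected a barrier somewhat above those of the faster nitrone or azide additions. On the product side, two new sigma bonds should replace a weak carbon-sulfur pi bond and one alkyne pi bond. The charge separation of the sulfine should be relieved, and the new double bond should be conjugated to the thienyl ring. Against this should stand the weak sulfur-oxygen single bond. The forecaster concluded that the step would be clearly exothermic.

For the numbers, unless something else is named, an energy here is an electronic energy at ωB97M-V/def2-TZVP on geometries from B3LYP-D3(BJ)/def2-SVP in the gas phase, and a barrier is counted from the separated molecules. The calculation gives a barrier in electronic energy above the separated molecules at ωB97M-V/def2-TZVP//B3LYP-D3(BJ)/def2-SVP in the gas phase that comes to 17.9 kcal/mol. On the height of the climb, the blind forecast of 22.0 kcal/mol for the barrier in electronic energy above the separated molecules at ωB97M-V/def2-TZVP//B3LYP-D3(BJ)/def2-SVP in the gas phase was 4.1 kcal/mol too high.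

The calculation also finds a barrier in electronic energy above the complex of the two partners at ωB97M-V/def2-TZVP//B3LYP-D3(BJ)/def2-SVP in the gas phase that comes to 21.4 kcal/mol. How far apart do the two zeros lie? Counted from the complex of the two partners the barrier in electronic energy at B3LYP-D3(BJ)/def2-SVP in the gas phase is 6.3 kcal/mol higher than counted from the separated molecules. The depth of the complex is no sharp number here: in a double-zeta basis close partners borrow each other's basis functions, and that lowers both the complex and the transition state by a few kcal/mol against the separated molecules.

Now the level of theory, with the geometries left as they are. The barrier in electronic energy above the separated molecules in the gas phase, always with the saddle point and the minima on both sides as optimised at B3LYP-D3(BJ)/def2-SVP, comes to 8.0 kcal/mol at B3LYP-D3(BJ)/def2-SVP, 11.4 kcal/mol at M06-2X/6-31G(d), 15.2 kcal/mol at ωB97X-D/6-311+G(d,p), 20.3 kcal/mol at ωB97X-D/def2-TZVP and 17.9 kcal/mol at ωB97M-V/def2-TZVP. Shift by shift, set against B3LYP-D3(BJ)/def2-SVP, M06-2X/6-31G(d)//B3LYP-D3(BJ)/def2-SVP raises the barrier, counted from the separated molecules, by 3.5 kcal/mol, both in electronic energy in the gas phase. Next, set against B3LYP-D3(BJ)/def2-SVP, ωB97X-D/6-311+G(d,p)//B3LYP-D3(BJ)/def2-SVP raises the barrier, counted from the separated molecules, by 7.2 kcal/mol, both in electronic energy in the gas phase. Last, set against B3LYP-D3(BJ)/def2-SVP, ωB97X-D/def2-TZVP//B3LYP-D3(BJ)/def2-SVP raises the barrier, counted from the separated molecules, by 12.3 kcal/mol, both in electronic energy in the gas phase.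

Where does the step lead? The path ends with a reaction energy of -49.4 kcal/mol in electronic energy between the minima at the two ends of the path at ωB97M-V/def2-TZVP//B3LYP-D3(BJ)/def2-SVP in the gas phase. The path also has a reaction energy of -55.4 kcal/mol in electronic energy between the minima at the two ends of the path at B3LYP-D3(BJ)/def2-SVP in the gas phase. The whole step has a reaction energy of -53.3 kcal/mol in electronic energy between the separate, relaxed molecules of the two sides at ωB97M-V/def2-TZVP//B3LYP-D3(BJ)/def2-SVP in the gas phase. The blind forecast of -32.0 kcal/mol for the reaction energy in electronic energy between the separate, relaxed molecules of the two sides at ωB97M-V/def2-TZVP//B3LYP-D3(BJ)/def2-SVP in the gas phase was 21.3 kcal/mol too high.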